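The bonds to be made and broken can be read off `COC(=O)c1ccc([C:1](=[CH2:9])[N-:5][N+:6]#[C:7]C)cc1>>COC(=O)c1ccc([C:1]2=[N:5][N:6]=[C:7](C)[CH2:9]2)cc1`. C7-C9 is the one bond that forms, and none breaks. Around it, the drawing has C1-C9 drop to a single bond, N5-C1 rise to a double bond and C7-N6 drop to a double bond. As drawn, from left to right, this step is a 1,5-electrocyclisation of an N-vinyl nitrile imine. C1 carries the aryl ring with the ester group in the para position, C7 carries a methyl group, and C9 is a methylene end. N5 bears the formal negative charge and N6 the positive one. The product holds a five-membered ring.

What has to be known now is how close the two reacting carbons stand at the saddle point. The optimised structure has C7-C9 measuring 2.42 Å at the transition state, against C7-C9 measuring 1.50 Å at the product end of the path.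

How far has each bond travelled by then? Here the charges are IAO charges and the bond orders are of Wiberg's kind, in the IAO basis, at B3LYP-D3(BJ)/def2-SVP. The transition state has a bond order of 0.32 for C7-C9 at the transition state. C7-C9 stands at 26% of its change in bond order. The neighbouring bonds show a bond order of 1.50 for C1-C9, a bond order of 1.30 for N5-C1 and a bond order of 2.07 for C7-N6. Between the two nitrogens there is a bond order of 1.33 for N5-N6.

Where between reactant and product does that place this point? The saddle point is early, and along the path the bonds change in one stage.

Does charge collect on either carbon as they approach? For one, the calculation has C7 with a charge of 0.02 e at the reactant end of the path, beside C7 with a charge of 0.08 e at the transition state. For the other, it has C9 with a charge of -0.37 e at the reactant end of the path, beside C9 with a charge of -0.38 e at the transition state.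

How high is the climb? Unless something else is named, an energy here is an electronic energy at ωB97M-V/def2-TZVP on geometries from B3LYP-D3(BJ)/def2-SVP in the gas phase, and a barrier is counted from the reactant at its lowest located minimum. The calculation assigns the step a barrier of 14.3 kcal/mol in electronic energy above the reactant at its lowest located minimum at ωB97M-V/def2-TZVP//B3LYP-D3(BJ)/def2-SVP in the gas phase.

And where does the step end? The computed balance of the two sides is a -51.7 kcal/mol reaction energy in electronic energy between the separate, relaxed molecules of the two sides at ωB97M-V/def2-TZVP//B3LYP-D3(BJ)/def2-SVP in the gas phase.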